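If I swap the methyl on the end of my diene for a bromine, what does that do to the step that builds the ring?

The methyl member, as drawn, is `C/[CH:3]=[CH:6]/[CH:9]=[CH2:8].O=C1C=C(Br)C(=O)[CH:2]=[CH:5]1>>C[C@@H:3]1[CH:6]=[CH:9][CH2:8][C@@H:2]2C(=O)C(Br)=CC(=O)[C@H:5]12`. The bromo member is the same reaction with the other diene: `Br/[CH:3]=[CH:6]/[CH:9]=[CH2:8].O=C1C=C(Br)C(=O)[CH:2]=[CH:5]1>>O=C1C=C(Br)C(=O)[C@H:2]2[CH2:8][CH:9]=[CH:6][C@@H:3](Br)[C@@H:5]12`. Now read the labels. C8 is the bare methylene end of the diene, and C3 is the end that carries the group, methyl in one member and bromine in the other. On the dienophile, C2 and C5 are the two carbons of the ring double bond that reacts. The dienophile's own bromine sits on the other ring double bond in both members. C8-C2 and C3-C5 form and close a ring of six atoms, C9-C6 rises to a double bond, and C8-C9, C6-C3 and C2-C5 each drop to a single bond. The varied group sits directly on C3, an atom that gains a bond.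

How high is the barrier with each group? Does C3-C5, the bond at the changed carbon, look different at the transition state? Does C8-C2, at the other end of the diene, move as well? Where does each step end?

Energies need a footing: unless something else is named, an energy here is an electronic energy at ωB97M-V/def2-TZVP on geometries from B3LYP-D3(BJ)/def2-SVP in the gas phase, and a barrier is counted from the separated molecules. In the calculation, from the methyl member to the bromo member the barrier in electronic energy above the separated molecules at ωB97M-V/def2-TZVP//B3LYP-D3(BJ)/def2-SVP in the gas phase goes up by 2.8 kcal/mol, from 10.8 kcal/mol to 13.6 kcal/mol.

Each member's transition state is endo, with the reacting atoms in a ring of six atoms. The group stands on C3. The bond to ask about is C3-C5. In the optimised structures, C3-C5 at the transition state of the methyl member, 2.37 Å, is longer than that bond at the transition state of the bromo member, 2.33 Å. The other new bond closes at C8, which carries no group. For that bond, C8-C2 at the transition state of the methyl member, 2.07 Å, is shorter than that bond at the transition state of the bromo member, 2.12 Å. Now each member on its own. Within the methyl member, C3-C5 at the transition state of the methyl member, 2.37 Å, is longer than C8-C2, 2.07 Å. Within the bromo member, C8-C2 at the transition state of the bromo member, 2.12 Å, is shorter than C3-C5, 2.33 Å.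

How far has each new bond come by then? For this, the bond orders are of Wiberg's kind, in the IAO basis, at B3LYP-D3(BJ)/def2-SVP. The two members are about the same in the share of its change in bond order that C8-C2 has made and the share of its change in bond order that C3-C5 has made, all at the transition state. As for the place on the path, the transition state is early in both members.

Where does each step end, once the new ring is closed? The computed products give the answer: the reaction energy in electronic energy between the separate, relaxed molecules of the two sides at ωB97M-V/def2-TZVP//B3LYP-D3(BJ)/def2-SVP in the gas phase for the bromo member, -44.8 kcal/mol, is lower than that for the methyl member, -42.4 kcal/mol.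

One last look, at the level that supplied the geometries: the barrier in electronic energy above the separated molecules at B3LYP-D3(BJ)/def2-SVP in the gas phase for the methyl member, 3.7 kcal/mol, is lower than that for the bromo member, 6.5 kcal/mol.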